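`C[C:1](=O)[OH:4].N[C:9](O)=[CH2:8]`

The bonds C1-C9 and O4-C8 have to be made and C1-O4 has to be broken in `C[C:1](=O)[OH:4].N[C:9](O)=[CH2:8]>>C[C:1](=O)[C@@:9](N)(O)[CH2:8][OH:4]`: how far apart do two kinds of calculation put the barrier of this step, and what is to be allowed for on a next step of its class? The class of this step gathers steps that start from two molecules, drawn from a public data set and recomputed alike, in each of which, as here, a carbon-carbon bond forms, a carbon-oxygen bond forms, a carbon-oxygen bond breaks and a carbon-carbon double bond becomes a single bond. In the steps of one class the same bonds change and the same ones share an atom; the members have at most 10 non-hydrogen atoms.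

One partner is acetic acid, in which the carboxyl carbon C1 carries a methyl group, a doubly bonded oxygen and the hydroxyl oxygen O4. The other partner is an enol: its double bond joins the methylene carbon C8 to C9, and C9 carries an amino group and a hydroxyl group. C1-O4 breaks, which takes the hydroxyl group off the carboxyl carbon. C1-C9 forms at the substituted end of the enol, O4-C8 forms at its methylene end, and C9-C8 drops to a single bond. C1, O4, C8 and C9 form a ring of four atoms at the saddle point. In the product, C1 is a ketone carbon bonded to C9, and C8 bears the hydroxyl group of O4 and two hydrogens. C9 is now a stereocentre with four different substituents: the amino group, its hydroxyl group, the acetyl group and the hydroxymethyl group.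

Barriers from the separated molecules, in electronic energy, in the gas phase, on geometries optimised at B3LYP-D3(BJ)/def2-SVP. -6.1 kcal/mol: by so much this step's barrier moves from B3LYP/def2-SVP, 73.0 kcal/mol, to B3LYP-D3(BJ)/def2-SVP, 66.9 kcal/mol. In its class, 179 steps computed alike, the same change comes to -6.4 kcal/mol in the median and to between -8.1 kcal/mol and -5.2 kcal/mol in eight of ten: this step lies inside that span. Take the barrier at B3LYP/def2-SVP of a next step computed alike and add the median of its class; the barrier at B3LYP-D3(BJ)/def2-SVP should lie within 1.7 kcal/mol of that: in the class itself that held for eight of ten or more of the steps. This step's own barriers, 73.0 kcal/mol at B3LYP/def2-SVP and 66.9 kcal/mol at B3LYP-D3(BJ)/def2-SVP, differ by 6.1 kcal/mol; the sum with the median, 66.6 kcal/mol, is 0.3 kcal/mol off, within the allowance. This step is one of the 179 steps counted.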